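Faced with `CC(C)c1ccc(-[c:8]2[n:3][n:4][n:7](C)[n:5]2)cc1>>CC(C)c1ccc([C:8]#[N+:5][N-:7]C)cc1.[N:3]#[N:4]`, the forecaster reasoned that nothing would attack the ring and that the step would be unimolecular. The step drawn here, read from left to right, is a loss of dinitrogen from a 2,5-disubstituted tetrazole to a nitrile imine.

The reactant is built around a five-membered ring of four nitrogen atoms and one carbon atom. Going round it from C8, the atoms run N3, N4, N7 and N5, and N5 closes back onto C8. C8 carries a benzene ring with an isopropyl group in the para position, and N7 carries the methyl group. The bonds C8-N3 and N7-N4 break, and N3 and N4 leave as dinitrogen, drawn with a triple bond N4-N3. Left behind is an open chain of C8, N5 and N7. It is drawn with a triple bond C8-N5, a positive formal charge on N5 and a negative formal charge on N7.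

The forecaster reasoned that the great stability of the departing dinitrogen would drive the step. It reasoned that the fragment left behind would be a high-energy dipole. The forecaster thought the aryl group would spread charge without lowering the barrier much. The forecaster judged that the isopropyl group at its remote position would be a weak donor. The forecaster inferred a figure for the barrier from these considerations.

The forecaster expected the two breaking bonds to stretch unequally. It mistook C8-N3 for the weaker ring bond, though the weaker of the two is the nitrogen-nitrogen bond N7-N4. It thought that cleaving C8-N3 would let C8 begin its triple bond to N5. C8-N3 should therefore be the longer at the saddle, and N7-N4 should stay the shorter. The forecaster concluded that the transition state would be central, with the saddle roughly midway along the path.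

Now to the calculation. What follows is electronic energy at M06-2X/def2-TZVP on geometries from B3LYP-D3(BJ)/def2-SVP in the gas phase wherever nothing else is named, with each barrier counted from the reactant at its lowest located minimum. The energy of the whole step comes first: the calculation has a reaction energy of 25.1 kcal/mol in electronic energy between the separate, relaxed molecules of the two sides at M06-2X/def2-TZVP//B3LYP-D3(BJ)/def2-SVP in the gas phase. The climb to the saddle point is the next question, and here the computed path has a barrier in electronic energy above the reactant at its lowest located minimum at M06-2X/def2-TZVP//B3LYP-D3(BJ)/def2-SVP in the gas phase that comes to 50.5 kcal/mol. The blind forecast of 40.0 kcal/mol for the barrier in electronic energy above the reactant at its lowest located minimum at M06-2X/def2-TZVP//B3LYP-D3(BJ)/def2-SVP in the gas phase was 10.5 kcal/mol too low.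

The geometry of the two breaking bonds is the next thing to read. The optimised structures have C8-N3 at 1.36 Å at the reactant end of the path and C8-N3 at 1.83 Å at the transition state. The forecast of 2.10 Å for C8-N3 was 0.27 Å too long. The other breaking bond stands with N7-N4 at 1.33 Å at the reactant end of the path and N7-N4 at 2.14 Å at the transition state. The forecast of 1.85 Å for N7-N4 was 0.29 Å too short.

Electron distribution gives a further view of the saddle point. Charges are IAO charges and bond orders are Wiberg bond orders in the IAO basis, at B3LYP-D3(BJ)/def2-SVP. The bonds that break appear as C8-N3 with a bond order of 0.50 at the transition state and N7-N4 with a bond order of 0.34. Two further bonds appear as C8-N5 with a bond order of 1.86 and N4-N3 with a bond order of 2.51. The methyl-bearing end of the ring shows a charge of 0.15 e on N7 at the reactant end of the path and a charge of -0.17 e on N7 at the transition state. On the departing side the calculation has a charge of -0.22 e on N3 at the reactant end of the path and a charge of -0.07 e on N3 at the transition state.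

That leaves the position of the saddle on the path. The path runs in one stage. C8-N3 has made 63% of its change in bond order at the transition state, and N7-N4 has made 74% of its change in bond order. The two breaking bonds have made 69% of their change in bond order on average, with a synchronicity of 0.92 at the transition state. The blind forecast that the transition state would be central does not hold: this is a late transition state.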